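`C[Si](C)(C)O/[CH:1]=[CH:3]/[CH:7]=[CH2:5].N#C[C:9]#[C:4]C#N>>C[Si](C)(C)O[C@@H:1]1[CH:3]=[CH:7][CH2:5][C:9](C#N)=[C:4]1C#N`

`CC(C)(C)/[CH:1]=[CH:3]/[CH:7]=[CH2:5].N#C[C:9]#[C:4]C#N>>CC(C)(C)[C@@H:1]1[CH:3]=[CH:7][CH2:5][C:9](C#N)=[C:4]1C#N`

Read from left to right, both reactions drawn here are of one class: each is a Diels-Alder reaction with an alkyne as the dienophile.

What stays the same in both reactions: the alkyne partner and the carbon frame of the diene. The alkyne has a triple bond between C9 and C4, and each of those two carbons carries one cyano group. The diene is a chain of four carbons in the order C1, C3, C7, C5, with double bonds C1-C3 and C7-C5; C5 is a methylene end and C3 and C7 each hold one hydrogen.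

In the trimethylsiloxy member and the tert-butyl member alike, two bonds form: C5-C9 and C1-C4. No bond breaks as drawn. C3-C1 drops to a single bond, C5-C7 drops to a single bond, and C7-C3 rises to a double bond. C9-C4 is triple in the alkyne and double in the product.

The one changed group sits on C1, an atom that gains a bond. In the trimethylsiloxy member, C1 is joined to an oxygen, and that oxygen to a silicon with three methyl groups. In the tert-butyl member, C1 is joined to a carbon with three methyl groups.

Each product is a ring of six carbons with double bonds C7-C3 and C9-C4. Both cyano groups stay on that second double bond, C5 is a ring methylene, and C1 is a stereocentre holding the changed group and one hydrogen.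

Electronic energy and the level B3LYP-D3(BJ)/def2-SVP apply to every barrier here; both media use one set of geometries, optimised in the gas phase; either member's barrier starts from the separated molecules; which barrier is the lower is said only for gaps over 1.0 kcal/mol.

In the gas phase the barrier is 3.3 kcal/mol for the trimethylsiloxy member and 11.2 kcal/mol for the tert-butyl member; the trimethylsiloxy member's is the lower by 7.9 kcal/mol.

For the trimethylsiloxy member the barrier in a conductor-like polarizable continuum model of toluene is 2.6 kcal/mol, for the tert-butyl member it is 9.8 kcal/mol: the two lie 7.2 kcal/mol apart, and the trimethylsiloxy member has the lower barrier.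

From the gas phase to the conductor-like model of toluene the trimethylsiloxy member's barrier moves by -0.7 kcal/mol and the tert-butyl member's by -1.4 kcal/mol; the tert-butyl member's barrier less the trimethylsiloxy member's makes a gap of +7.9 kcal/mol before the change and of +7.2 kcal/mol after, a move of 0.7 kcal/mol.

Across 210 counted pairs of 233 reactions in this class, 0.3 kcal/mol is the median size of a barrier's move and 0.2 kcal/mol that of a gap's; eight of ten gaps move by 0.5 kcal/mol or less; 135 of the pairs have a gap that is called in the gas phase: in the conductor-like model of toluene the order is kept in 126 of these, turned round in none and too close to call in 9; this pair is among those counted.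

As for a further pair of this class, the gap in the gas phase carries over to the conductor-like model of toluene as it is, within 0.5 kcal/mol in eight cases of ten; against a gap's 0.2 kcal/mol, a barrier's own median move is 0.3 kcal/mol: more, but not twice as much; what is counted is what the change of medium does to a pair's gap, not the error of the continuum model.

With 0.7 kcal/mol, the move of this pair's gap lies beyond the allowance of 0.5 kcal/mol; the trimethylsiloxy member has the lower barrier in the gas phase and in the conductor-like model of toluene alike: the order holds.

How often such an estimate holds was counted on some computed cases of the class; for further cases it may hold less often.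

With the geometries unchanged, a better level, ωB97M-V/def2-TZVP, gives gas-phase barriers of 10.8 kcal/mol for the trimethylsiloxy member and 16.6 kcal/mol for the tert-butyl member.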